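Take the nitrone `C/[CH:7]=[N+:9](/C)[O-:2]`. The carbon C7 carries a methyl group and one hydrogen, and it is double-bonded to N9, which bears a second methyl group and the oxygen O2. N9 has the formal plus charge and O2 the formal minus. The other molecule is `FC[C:1]#[CH:3]`, where C1 and C3 share a triple bond: C1 carries the fluoromethyl group and C3 carries a hydrogen. The whole change as drawn is `C/[CH:7]=[N+:9](/C)[O-:2].FC[C:1]#[CH:3]>>C[C@@H:7]1[N:9](C)[O:2][C:1](CF)=[CH:3]1`.

Reading across the arrow, C7 becomes bonded to C3 and O2 becomes bonded to C1. C7-C3 is one new bond and O2-C1 is the other. C7-N9 drops to a single bond, and C3-C1 is a double bond in the product, `C[C@H]1C=C(CF)ON1C`. The step drawn here, read from left to right, is a 1,3-dipolar cycloaddition of a nitrone to an alkyne.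

The structures came from B3LYP-D3(BJ)/def2-SVP: the saddle point and the minima on both sides were optimised there. At the saddle point the reacting atoms form a ring of five atoms. Every other level in this account is a single point on those same geometries. As somebody who makes rings like this one, I have some plain questions. How high is the barrier? What energy separates the two sides? And how far do those numbers differ from level to level?

Unless something else is named, barriers are counted from the separated molecules and given in electronic energy, in the gas phase, at B3LYP-D3(BJ)/def2-SVP. On that footing the calculation arrives at a 5.8 kcal/mol barrier at B3LYP-D3(BJ)/def2-SVP in the gas phase, in electronic energy, above the separated molecules. The step as a whole comes with a -50.8 kcal/mol reaction energy at B3LYP-D3(BJ)/def2-SVP in the gas phase, in electronic energy, between the separate, relaxed molecules of the two sides.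

Now the single points, one level after another, beginning with M06-2X/6-311+G(d,p). The step now carries a 10.3 kcal/mol barrier at M06-2X/6-311+G(d,p)//B3LYP-D3(BJ)/def2-SVP in the gas phase, in electronic energy, above the separated molecules. Across the whole step there is a -49.8 kcal/mol reaction energy at M06-2X/6-311+G(d,p)//B3LYP-D3(BJ)/def2-SVP in the gas phase, in electronic energy, between the separate, relaxed molecules of the two sides. In electronic energy in the gas phase, the change from B3LYP-D3(BJ)/def2-SVP to M06-2X/6-311+G(d,p)//B3LYP-D3(BJ)/def2-SVP raises the barrier, counted from the separated molecules, by 4.5 kcal/mol.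

The next single point uses ωB97M-V/def2-TZVP. The same saddle point is assigned an 11.1 kcal/mol barrier at ωB97M-V/def2-TZVP//B3LYP-D3(BJ)/def2-SVP in the gas phase, in electronic energy, above the separated molecules. For the two sides the result is a -51.0 kcal/mol reaction energy at ωB97M-V/def2-TZVP//B3LYP-D3(BJ)/def2-SVP in the gas phase, in electronic energy, between the separate, relaxed molecules of the two sides. In electronic energy in the gas phase, the change from B3LYP-D3(BJ)/def2-SVP to ωB97M-V/def2-TZVP//B3LYP-D3(BJ)/def2-SVP raises the barrier, counted from the separated molecules, by 5.3 kcal/mol.

That leaves ωB97X-D/def2-TZVP. Its single points yield a 13.3 kcal/mol barrier at ωB97X-D/def2-TZVP//B3LYP-D3(BJ)/def2-SVP in the gas phase, in electronic energy, above the separated molecules. The step as a whole stands at a -48.6 kcal/mol reaction energy at ωB97X-D/def2-TZVP//B3LYP-D3(BJ)/def2-SVP in the gas phase, in electronic energy, between the separate, relaxed molecules of the two sides. In electronic energy in the gas phase, the change from B3LYP-D3(BJ)/def2-SVP to ωB97X-D/def2-TZVP//B3LYP-D3(BJ)/def2-SVP raises the barrier, counted from the separated molecules, by 7.5 kcal/mol.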